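In `CC[n:6]1[n:7][c:4](-c2ccccc2Cl)[o:2][c:1]1=O>>CC[N-:6][N+:7]#[C:4]c1ccccc1Cl.O=[C:1]=[O:2]`, an ethyl group sits on N6 and a phenyl ring on C4, and that phenyl ring carries a chlorine on the carbon next to its point of attachment. C1 holds a carbonyl oxygen outside the ring, while N7 and O2 carry no substituent. The reactant is a neutral five-membered ring of two nitrogens, one oxygen and two carbons, with no formal charge on any atom. N7 lies between N6 and C4, and O2 lies between C4 and C1, which gives C4 a nitrogen on one side and an oxygen on the other, and gives C1 an oxygen on one side and a nitrogen on the other.

The reaction cuts this ring in two places: C4-O2 breaks and N6-C1 breaks. C1 departs with O2 and its carbonyl oxygen as carbon dioxide, a neutral molecule in which C1-O2 rises to a double bond. The other product is a nitrile imine, an open chain of C4, N7 and N6 in which C4-N7 rises to a triple bond. In this chain N7 bears a formal positive charge and N6 a formal negative charge.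

This reaction's class has a card (a summary in numbers, counted over reactions of one class), which rests on 47 reactions of our own computing; each is, as drawn, a loss of carbon dioxide from a 1,3,4-oxadiazol-2(3H)-one to a nitrile imine; these reactions all start from a 3-methyl-1,3,4-oxadiazol-2-one with an aryl or hetaryl group at position 5, a 3-ethyl-1,3,4-oxadiazol-2-one with an aryl or hetaryl group at position 5, or a 5-methyl-1,3,4-oxadiazol-2-one with an aryl or hetaryl group on nitrogen 3. The setting: electronic energy, ωB97M-V/def2-TZVP//B3LYP-D3(BJ)/def2-SVP, the gas phase; a barrier is measured from the minimum at the reactant end of the path. The card's barriers: median 60.2 kcal/mol; eight in ten from 58.5 kcal/mol to 62.3 kcal/mol. As an estimate for a member left out, the median of the others has a mean absolute error of 1.3 kcal/mol; for 79% of the members it lies within two kcal/mol. The other members' median gives this reaction 60.2 kcal/mol. Computed, this reaction's barrier comes to 57.2 kcal/mol. Held against the range that eight in ten of the card's barriers fill, this barrier lies under its lower end. Estimate and calculation lie 3.0 kcal/mol apart, the estimate too high; on the mean the card errs by 1.3 kcal/mol, so this miss is the larger. At the saddle point, for C4-O2 the card's middle eight tenths run from 2.28 Å to 2.48 Å, the card's estimate is 2.46 Å, the calculated length 2.46 Å; for N6-C1 the card's middle eight tenths run from 1.66 Å to 1.77 Å, the card's estimate is 1.68 Å, the calculated length 1.65 Å.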